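The bonds to be broken and remade, named by their atom labels, are those of this drawing: `CC(=O)O[C:4]1=[CH:9][C:7](=[O:6])[C:10](=[O:5])[O:1]1>>CC(=O)O[C:4]([CH:9]=[C:7]=[O:6])=[O:1].[C-:10]#[O+:5]`.

The step drawn here, read from left to right, is a loss of carbon monoxide from a furan-2,3-dione to an alpha-oxoketene.

The starting molecule, `CC(=O)O[C:4]1=[CH:9][C:7](=[O:6])[C:10](=[O:5])[O:1]1`, is a five-membered ring made of O1, C4, C9, C7 and C10. C10 is a carbonyl carbon: it carries O5 outside the ring and is bonded to the ring oxygen O1 on one side and to C7 on the other. C7 is another carbonyl carbon and carries O6, so the ring has two carbonyl groups on neighbouring atoms. C9 bears the one hydrogen on the ring and is joined to C4 by the ring's carbon-carbon double bond. C4 stands between C9 and O1 and also bears the acetoxy group through that group's ester oxygen. No bond of the acetoxy group changes in this step.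

Two bonds break, O1-C10 and C10-C7, and both of them belong to C10. That carbon therefore departs with O5 as `[C-:10]#[O+:5]`, in which C10-O5 rises to a triple bond. With C10 gone the ring is open, and the organic fragment is the open chain `CC(=O)O[C:4](=[O:1])[CH:9]=[C:7]=[O:6]`. In this chain O1-C4 rises to a double bond, so C4 is a new carbonyl carbon that bears the acetoxy group and C9. C9-C4 drops to a single bond and C7-C9 rises to a double bond, which leaves C7 with double bonds to both C9 and O6, and C9 keeps its hydrogen.

Both barriers are electronic energies in the gas phase, counted from the reactant at its lowest located minimum, on geometries from B3LYP-D3(BJ)/def2-SVP.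

From M06-2X/def2-TZVP to ωB97M-V/def2-TZVP this step's barrier goes from 22.1 kcal/mol to 20.9 kcal/mol: by -1.2 kcal/mol.

Eight of ten of the 219 steps of its class computed alike show a move between -1.5 kcal/mol and -0.4 kcal/mol, with a median of -1.0 kcal/mol: this step lies inside that span.

For a next step of this class computed alike: add the class's median to the barrier at M06-2X/def2-TZVP and allow for 0.6 kcal/mol: so near the sum came to the barrier at ωB97M-V/def2-TZVP in eight of ten or more of these steps.

On this step itself 22.1 kcal/mol with the median added gives 21.1 kcal/mol, 0.2 kcal/mol from the 20.9 kcal/mol at ωB97M-V/def2-TZVP: within that allowance.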